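`[CH3:7][O:6][c:1]1[c:9](-[n:5]2[c:3]3c(ccc[n:8]3)[nH][c:12]2=[O:10])[cH:2]c(OC)c[cH:4]1`
`[O:20]=[c:14]1c(c2-[c:16]([cH:21]ss2)[n:17]1-[c:13]1[cH:18]cc(c[c:19]1[O:15]C)OC)NC(c1cccs1)=O`

The moving part in each case is the single bond that joins a benzene ring to a ring nitrogen: N5-C9 in `[CH3:7][O:6][c:1]1[c:9](-[n:5]2[c:3]3c(ccc[n:8]3)[nH][c:12]2=[O:10])[cH:2]c(OC)c[cH:4]1` (molecule A) and N17-C13 in `[O:20]=[c:14]1c(c2-[c:16]([cH:21]ss2)[n:17]1-[c:13]1[cH:18]cc(c[c:19]1[O:15]C)OC)NC(c1cccs1)=O` (molecule B). Each shows the passage of two joined aromatic rings through one plane. Start and end carry the same drawing, and the path is followed only by the angle about this bond and the atoms that go with it. A neural network potential named OrbMol v2 produced both energies and geometries. The drawings share a clear pattern at the axis. In both, the nitrogen lies in a ring that holds a carbonyl group and is fused to a further ring, and the benzene ring carries a pair of methoxy groups. The differences are just as plain. In molecule A, C3 is bonded to N8 of a pyridine ring, whereas in molecule B, C16 is bonded to a ring carbon bearing H21. The second methoxy group of molecule A sits on the benzene carbon next to C2, while that of molecule B sits on the carbon opposite C13.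

Take molecule A first. Around N5-C9 of molecule A, C1 bears a methoxy group, C2 bears a hydrogen, C3 belongs to a fused ring and C12 bears a carbonyl oxygen. Going through the plane brings C3 of molecule A past C2 and C12 past C1. In the first minimum the twist of one ring against the other of molecule A is about 55°, at the saddle point 3°, in the second minimum about 60°. The dihedral angle C3-N5-C9-C1 of molecule A measures 180° at the saddle point. Where C3 of molecule A passes C2, the nearest approach is N8···H2 at 1.97 Å. Here N8 is the ring nitrogen bonded to C3, and H2 is the hydrogen on C2. Where C12 of molecule A passes C1, O10···O6 closes to 2.53 Å at the saddle point. O10 is the carbonyl oxygen on C12, and O6 is the methoxy oxygen on C1. At the saddle point the angle C3-N5-C9 of molecule A comes to 125°; it is 126° in the first minimum and 126° in the second minimum. In the first minimum N5-C9 of molecule A is 1.42 Å, at the transition state 1.45 Å, in the second minimum 1.42 Å. C1-O6 of molecule A turns as well on the way. The energies come next. Counting starts at the starting form, in gas-phase electronic energy. The path requires a climb of 16.0 kcal/mol to the saddle point for molecule A. Each barrier comes from one starting conformer only. The end minus the start of molecule A is 0.2 kcal/mol, too little to call one the lower. The potential was fitted to ωB97M-V in def2-TZVPD.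

Molecule B follows in the same order. Next to the axis of molecule B, C14 bears a carbonyl oxygen, C16 belongs to a fused ring, C18 bears a hydrogen and C19 bears a methoxy group. In the flat form of molecule B C16 lines up with C18, and C14 with C19. The twist of one ring against the other of molecule B is about 80° in the first minimum, 4° in the transition state and about 80° in the second minimum. The torsion C16-N17-C13-C19 of molecule B is 174° in the transition structure. At the transition state, where C16 of molecule B meets C18, H21···H18 is down to 1.80 Å. H21 sits on the ring carbon bonded to C16, and H18 sits on C18. Where C14 of molecule B passes C19, O20···O15 closes to 2.49 Å at the transition state. O20 is the carbonyl oxygen on C14, and O15 is the methoxy oxygen on C19. The angle C14-N17-C13 of molecule B goes from 124° in the first minimum to 130° at the saddle and to 125° in the second minimum. N17-C13 of molecule B moves from 1.42 Å through 1.44 Å at the transition state to 1.42 Å. Rotation here reaches a saddle point 21.5 kcal/mol above the start for molecule B. The end minus the start of molecule B is 0.1 kcal/mol, too little to call one the lower. One transition state was found for each molecule, and more may exist. Both barriers stand on the same kind of zero and can now be set side by side. Molecule B has the higher barrier, 5.5 kcal/mol above that of molecule A. Away from the axis, the ring carbon next to C14 carries an amide nitrogen, that amide ends in a thiophene ring, and the fused ring of molecule B holds a pair of sulfur atoms bonded to each other, whereas the ring atom next to C12 in molecule A is a nitrogen bearing a hydrogen. These are different molecules, so a gap in barrier need not come from the axis alone.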